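Bonds to make in `Br[C:5]#[N+:3][O-:7].CC[C:9](C)=[S:8]>>CC[C@:9]1(C)[O:7][N:3]=[C:5](Br)[S:8]1`: C5-S8 and O7-C9. Bonds to break outright: none as drawn, though S8-C9 drops to a single bond and C5-N3 goes from a drawn triple bond to a drawn double bond. The step drawn here, read from left to right, is a 1,3-dipolar cycloaddition of a nitrile oxide to a thiocarbonyl group. The left side has two separate molecules. One is the nitrile oxide `[O-:7][N+:3]#[C:5]Br`, a chain of C5, N3 and O7 with a formal positive charge on N3 and a formal negative charge on O7. Bromine sits on C5, the carbon that takes up S8. The other molecule is the thioketone `CC[C:9](C)=[S:8]`, where C9 carries a methyl group and an ethyl group. The right side has one molecule, `CC[C@:9]1(C)[O:7][N:3]=[C:5](Br)[S:8]1`, a five-membered ring of C9, O7, N3, C5 and S8. The formal charges on N3 and O7 are gone from this structure. C9, now bonded to O7 and S8 in the ring, is a stereocentre, drawn as one configuration.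

For both reaction energies the reactant side's energy is taken off the product side's: a difference between the separate, relaxed molecules of the two sides; in this class two molecules become one; energies, geometries and harmonic frequencies alike come from B3LYP-D3(BJ)/def2-SVP, gas phase; each species counts as an ideal gas at 1 atm, 298.15 K. The electronic reaction energy of this step, -47.8 kcal/mol, becomes -31.5 kcal/mol in free energy: the correction amounts to +16.3 kcal/mol. +15.1 kcal/mol is the entropy term by itself: two freely moving molecules have become one, which trades translation and rotation for vibration; the remaining +1.2 kcal/mol of the correction comes from zero-point energy and thermal enthalpy. Taking every class together, over 22,021 computed steps in which two molecules become one, none larger than 28 non-hydrogen atoms, the corrections centre on a median of +18.1 kcal/mol, with four in five between +16.1 kcal/mol and +19.7 kcal/mol; for a similar step of a class not counted here: add 18.1 kcal/mol to its electronic reaction energy; margin 2.0 kcal/mol. That count is mostly of cycloadditions, though, and a whole class of any kind can lie outside its margin, often at about 15 kcal/mol. In this one class 71 steps are counted: median correction +16.5 kcal/mol, four fifths of them between +15.3 kcal/mol and +18.0 kcal/mol; the step told here stands inside that range. Knowing the class sharpens the estimate: add 16.5 kcal/mol to the electronic reaction energy of a further step to reach the one in free energy, margin 1.5 kcal/mol (how far that range reaches from its median); the margins told here describe the correction's spread, not the reaction energy's accuracy. This step by the coarser rule: -29.7 kcal/mol, against -31.5 kcal/mol from the calculation, a gap of 1.8 kcal/mol, inside that rule's margin of 2.0 kcal/mol. With the class known, -47.8 kcal/mol plus 16.5 kcal/mol comes to -31.3 kcal/mol, which leaves 0.2 kcal/mol to the computed -31.5 kcal/mol, inside the class's margin of 1.5 kcal/mol; of the two the class's rule lands nearer. This step's electronic reaction energy is better taken from ωB97M-V/def2-TZVP, which on the same geometries gives -55.3 kcal/mol.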